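`C/[N:3]=[CH:9]\[C:1](C)=[CH:6]/C`

C6-N3 is the one bond that has to be made in `C/[N:3]=[CH:9]\[C:1](C)=[CH:6]/C>>C[N:3]1[CH:9]=[C:1](C)[C@H:6]1C`, and the drawing shows no bond broken outright. C1-C6 drops to a single bond, C1-C9 rises to a double bond, and C9-N3 drops to a single bond. In the reactant C9-N3 and C1-C6 are the two double bonds, joined through the single bond C1-C9.

Read along the open chain, the reactant runs from N3, which carries a methyl group, through C9, which carries a hydrogen, to C1, which bears a methyl group, and on to C6, which bears a hydrogen and a methyl group. N3 and C6 are the two ends of this chain of four atoms. Joining them closes the four-membered ring of the drawn product, made up of N3, C9, C1 and C6, with its one double bond between C1 and C9. C6 ends up with four different neighbours: N3, C1, the carbon of its methyl group and a hydrogen.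

Now the path itself. The bond to look at along it is C6-N3. Unless something else is named, an energy here is an electronic energy at B3LYP-D3(BJ)/def2-SVP in the gas phase, and a barrier is counted from the minimum at the reactant end of the path. The bond orders are of Wiberg's kind, in the IAO basis.

How long is C6-N3 on the climb, and what is its bond order? 27% into the stretch of the path in which the bonds change, the electronic energy at B3LYP-D3(BJ)/def2-SVP in the gas phase stands at 48.2 kcal/mol above the minimum at the reactant end of the path; C6-N3 is 2.46 Å long (bond order 0.20).

At what place on the stretch does C6-N3 reach the middle of its change? C6-N3 is half changed at 50% of the stretch of the path in which the bonds change.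

Where does the transition state lie? The transition state lies at 53% of that stretch, and judged by how far the bond changes have come, the transition state is central. The reacting atoms at that saddle point form a ring of four atoms: N3, C9, C1 and C6. Along the path the bonds change in one stage.

How high is that saddle point? The climb comes out as a barrier of 61.5 kcal/mol in electronic energy above the minimum at the reactant end of the path at B3LYP-D3(BJ)/def2-SVP in the gas phase. Beside it stands a barrier of 64.1 kcal/mol in electronic energy above the minimum at the reactant end of the path at ωB97M-V/def2-TZVP//B3LYP-D3(BJ)/def2-SVP in the gas phase.

How long is C6-N3 on the far side of the saddle point, and what is its bond order? 74% into the stretch of the path in which the bonds change, the electronic energy at B3LYP-D3(BJ)/def2-SVP in the gas phase stands at 51.9 kcal/mol above the minimum at the reactant end of the path; C6-N3 is 1.98 Å long (bond order 0.79). The point at 74% of that stretch is not the path's end: its energy stands 38.4 kcal/mol above the minimum at the product end of the path. The step carries a reaction energy of 13.5 kcal/mol in electronic energy between the minima at the two ends of the path at B3LYP-D3(BJ)/def2-SVP in the gas phase.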